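What could the forecaster see, and what was hidden? Visible were the drawn structures: the reactant `[CH2:2]=[N:9][NH:6][OH:4]`, the two products `[N+:9](=[CH-:2])=[NH:6]` and `[OH2:4]`, and the list of bonds that change. Hidden was every number of the calculation. From the drawing alone anyone can read that H2 sits on C2, that the hydroxyl oxygen O4 sits on N6, and that N9 links C2 to N6. Water leaves when O4-H2 forms, C2-H2 breaks and N6-O4 breaks. At the transition state the reacting atoms form a ring of five atoms.

How did the reasoning go from there? The forecaster judged that the hydrogen on C2 would be reluctant to leave. It reasoned that the negative charge growing on C2 would need to spread onto the nitrogens, and that this spreading would become effective only once N6-O4 had stretched. The forecaster thought the hydroxyl oxygen a weak internal base. It reasoned that the nitrogen-oxygen bond would have to lengthen before the oxygen could take up the hydrogen. With no catalyst to help, the forecaster expected a costly climb for such a loss of water. For the geometry it expected N6-O4 to be the more stretched of the two breaking bonds, and it expected C2-H2 to be lengthened to a lesser degree. The forecaster pictured the transition state as central.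

What has to be known before any of this can be weighed? The geometry of the saddle point comes before all else. Is it a true saddle point? The optimised structure has a single imaginary frequency of 1587i cm-1. Next, the hydrogen's old bond. It starts from a C2-H2 distance of 1.10 Å at the reactant end of the path, and the saddle point shows a C2-H2 distance of 1.32 Å at the transition state. On this length, the forecast of 1.35 Å for C2-H2 is 0.03 Å longer than the calculated value and counts as a hit. What of the bond to oxygen? In the reactant there is an N6-O4 distance of 1.40 Å at the reactant end of the path, and the computed saddle point has an N6-O4 distance of 2.13 Å at the transition state. The forecast of 1.90 Å for N6-O4 is 0.23 Å shorter than the calculated value.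

Lengths say where the atoms stand; how far have the bonds themselves changed? A convention is needed here: the charges are IAO charges and the bond orders are of Wiberg's kind, in the IAO basis, at B3LYP-D3(BJ)/def2-SVP. By that measure, C2-H2 stands at 43% of its change in bond order at the transition state, and N6-O4 stands at 63% of its change in bond order. For the new bond to oxygen, O4-H2 stands at 44% of its change in bond order. Over all of them, on average the three forming and breaking bonds stand at 50% of their change in bond order. As to where the saddle point lies, the blind forecast that the transition state would be central holds: this is a central transition state.

How high is the climb? The convention for energies must be fixed beforehand: what follows is electronic energy at ωB97M-V/def2-TZVP on geometries from B3LYP-D3(BJ)/def2-SVP in the gas phase wherever nothing else is named, with each barrier counted from the minimum at the reactant end of the path. The calculation finds a barrier of 54.8 kcal/mol in electronic energy above the minimum at the reactant end of the path at ωB97M-V/def2-TZVP//B3LYP-D3(BJ)/def2-SVP in the gas phase. Set against that number, the blind forecast of 47.0 kcal/mol for the barrier in electronic energy above the minimum at the reactant end of the path at ωB97M-V/def2-TZVP//B3LYP-D3(BJ)/def2-SVP in the gas phase lies 7.8 kcal/mol under the calculated value.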